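`Fc1c(F)c(F)c(-c2ccc[n:6]c2)c(F)c1F.C[C:4](=[O:2])[O:7][OH:5]`

Which bonds have to be made and broken between N6, O5, O7, H5 and O2 in this step, and what does its barrier come to?

Let us begin with the drawing: `Fc1c(F)c(F)c(-c2ccc[n:6]c2)c(F)c1F.C[C:4](=[O:2])[O:7][OH:5]>>Fc1c(F)c(F)c(-c2ccc[n+:6]([O-:5])c2)c(F)c1F.C[C:4]([OH:2])=[O:7]`.

The step drawn here, read from left to right, is an oxidation of a pyridine at nitrogen to its N-oxide by a peracid.

Two bonds have to be made, N6-O5 and H5-O2, and two have to be broken, O5-H5 and O5-O7. Now look at what carries them. The molecule on the left is a pyridine: a six-membered ring of five carbons and the nitrogen N6, which is bonded to two ring carbons and carries neither a hydrogen nor a charge as drawn. One ring carbon separates N6 from the carbon that bears the pentafluorophenyl group, a second six-membered ring with five fluorines on it.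

The partner is peracetic acid. Its carbon C4 carries a methyl group, a double bond to O2 and a single bond to O7. O7 is joined to O5, and O5 carries H5.

O5 parts from O7 and from H5 and ends up on N6, while H5 ends up on O2, the atom that was double-bonded to C4. C4-O2 drops to a single bond, and O7-C4 rises to a double bond.

What is new in the products is this: N6 bears O5, with a formal positive charge on N6 and a formal negative charge on O5, and the second product is acetic acid, with the former H5 on O2.

Measured from the separated molecules, the two barriers share one level, B3LYP-D3(BJ)/def2-SVP, which also gave geometries and harmonic frequencies; each gas counts as ideal, 1 atm, 298.15 K; in this class two molecules meet at the saddle point.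

Zero-point energy, thermal enthalpy and entropy all change on the way up; the first two changes, and minus the temperature times the third, make the electronic barrier a free energy of activation.

+10.1 kcal/mol: that is the correction of this step, whose barrier is 13.7 kcal/mol in electronic energy and 23.8 kcal/mol in free energy.

The entropy term alone comes to +10.3 kcal/mol: at the saddle point two molecules move as one unit, and free motion has turned into vibration.

Among 58 steps of this class the correction runs from +9.7 kcal/mol to +12.4 kcal/mol in four cases of five, with +10.2 kcal/mol as its median; the step told here lies inside that range.

A margin of 2.2 kcal/mol around the electronic barrier plus 10.2 kcal/mol took in at least four in five of these steps: keep it for a further step.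

Checked on this step itself: 23.9 kcal/mol from the rule, 23.8 kcal/mol from the calculation, a distance of 0.1 kcal/mol, inside the margin.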